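I start at the reactant end, where every bond stands as drawn. The step in front of me is `FC(F)(F)O[c:7]1nc[cH:1][n:9][n:8]1.CC(C)(OC(F)(F)F)[C:3]#[CH:6]>>CC(C)(OC(F)(F)F)[c:3]1[cH:1]cn[c:7](OC(F)(F)F)[cH:6]1.[N:9]#[N:8]`. I read the left side. One partner is a six-membered ring with three nitrogen atoms. I walk around it from C7: C7 is bonded to N8, N8 to N9, and N9 to C1. On the other side of the ring, a nitrogen and a carbon link C7 to C1. C7 and C1 stand opposite each other. C7 carries a trifluoromethoxy group, and C1 carries a hydrogen. The other partner is a terminal alkyne. C6 carries the hydrogen. C3 carries a carbon with two methyl groups and a second trifluoromethoxy group.

Now the right side. I see a six-membered ring with one nitrogen atom, and dinitrogen beside it. In the new ring, C3 is bonded to C1 and C6, and C6 to C7. I count the changes. Two bonds form: C7-C6 and C1-C3. Two bonds break: C7-N8 and N9-C1. N8 and N9 leave as dinitrogen.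

What class of step is this? As drawn, from left to right, this step is a Diels-Alder reaction of a triazine or pyridazine with an alkyne in which dinitrogen leaves in the same kinetic step. From the saddle point the path followed at this level leads down to the aromatic ring and dinitrogen and passes the bicyclic adduct's geometry without stopping at a minimum.

I fix my terms next. Bond orders are Wiberg bond orders in the IAO basis and charges are IAO charges. Unless something else is named, barriers are counted from the complex of the two partners and given in electronic energy, in the gas phase, at B3LYP-D3(BJ)/def2-SVP.

Where does the transition state lie? The transition state comes at 15% of the stretch of the path in which the bonds change. How high is it? The calculation finds a 27.0 kcal/mol barrier in electronic energy above the complex of the two partners at B3LYP-D3(BJ)/def2-SVP in the gas phase. Beside it stands a 27.7 kcal/mol barrier in electronic energy above the complex of the two partners at ωB97M-V/def2-TZVP//B3LYP-D3(BJ)/def2-SVP in the gas phase.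

I look at C7 and C1 now, the two ring carbons that carry all four changing bonds. At 15% of the stretch of the path in which the bonds change, the electronic energy at B3LYP-D3(BJ)/def2-SVP in the gas phase is 27.0 kcal/mol above the complex of the two partners, with C7-C6 at 2.14 Å (bond order 0.34), C1-C3 at 2.16 Å (0.34), C7-N8 at 1.38 Å (1.20), N9-C1 at 1.38 Å (1.25). How does that place count, early or late? Early or late is judged here by the bond orders: on average the four forming and breaking bonds have come 20% of their way at the transition state (early under 40%, late over 60%), which makes it early; the place on the way, in per cent of the stretch, is a second measure. Which of the two new bonds has come further at the transition state? At the transition state, C7-C6 and C1-C3 are about equally far along. And which of the two breaking bonds? At the transition state, N9-C1 and C7-N8 are about equally far along.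

Do C7-C6 and C1-C3 change together or one after the other? Along the path C7-C6 and C1-C3 change together. And C7-N8 and N9-C1? Along the path C7-N8 and N9-C1 change together. How do the two pairs stand to each other? Along the path C7-C6 changes before C7-N8. I put figures on that with C7-C6 and N9-C1. C7-C6 has made half of its change by 25% of the stretch of the path in which the bonds change. N9-C1 has made half of its change by 72% of that stretch. The path runs in two stages through a single transition state, with no minimum between them.

My last look goes to N8 and N9, and to the bonds that tie them to C7 and C1. At 100% of the stretch of the path in which the bonds change, the electronic energy at B3LYP-D3(BJ)/def2-SVP in the gas phase is 57.2 kcal/mol below the complex of the two partners, with C7-C6 at 1.41 Å (bond order 1.29), C1-C3 at 1.41 Å (1.32), C7-N8 at 2.24 Å (0.10), N9-C1 at 2.29 Å (0.10). From the point at 100% of that stretch the energy has 38.8 kcal/mol yet to fall to the minimum at the product end of the path. For the whole step the calculation gives a reaction energy of -96.0 kcal/mol in electronic energy between the minima at the two ends of the path at B3LYP-D3(BJ)/def2-SVP in the gas phase.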